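What barrier does this step face, and how long are its two changing bonds at the saddle point: `C(C(N([C@H]1CC[N:3](Cc2ccccc2)C1)c1ccccc1)=O)C.C=C[CH2:4][Br:9]>>C=C[CH2:4][N@+:3]1(Cc2ccccc2)CC[C@H](N(C(=O)CC)c2ccccc2)C1.[Br-:9]`?

The forecaster pictured the lone pair on N3 attacking C4 from the back while bromide left C4. The forecaster reasoned that two neutral molecules would give an ion pair, and that nothing would stabilise the separating charge. It expected the energy to turn over only with the carbon-bromine bond C4-Br9 well stretched. Several things should lower the barrier, the forecaster's list began. Bromide should be a good leaving group, and the vinyl group beside C4 should stabilise the displacement. The forecaster thought the alkylated nitrogen would be nucleophilic. The forecaster argued that the three carbon substituents on N3 would oppose the approach, and it thought the ring would keep the lone pair fairly exposed. The forecaster concluded that the lowering effects should count against that opposition, and it put a figure on the barrier from this balance. It expected N3-C4 to be somewhat long, given those substituents and the stabilisation from the vinyl group.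

Now read the drawing for yourself. The substrate has a five-membered ring with a benzyl group on its ring nitrogen. Another ring carbon bears a nitrogen with a propanoyl group and a phenyl group. In the allyl bromide, the methylene carbon C4 carries both the vinyl group and Br9. Between the two sides, N3-C4 forms and C4-Br9 breaks. In the product, N3 carries four carbon substituents and a positive charge, and bromide stands apart as an anion.

What happens here is a displacement of halide from an alkyl halide by a tertiary amine.

The source of both geometries and energies is OrbMol v2, a neural network potential.

Numbers mean gas-phase electronic energy, counted from the separated molecules, if nothing else is said.

So, how high is the step? The calculation arrives at a 17.8 kcal/mol barrier. The blind guess of 12.0 kcal/mol for the barrier proved 5.8 kcal/mol too low. The barrier rests on a single starting conformer.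

Next, let us look at the bonds themselves. Wiberg bond orders and charges were taken from GFN2-xTB. The two bonds that change carry an N3-C4 bond order of 0.34 at the transition state and a C4-Br9 bond order of 0.46.

Distances are the easier thing to picture, so take the bond that forms. The optimised structures give an N3-C4 separation of 1.52 Å at the path's end and an N3-C4 distance of 2.01 Å in the transition state. The forecast of 2.12 Å for N3-C4 came out 0.11 Å too long.

Now take the bond that breaks, where the computed structures have C4-Br9 measuring 1.96 Å at the start of the path and a C4-Br9 distance of 2.55 Å at the transition state. The forecast of 2.52 Å for C4-Br9 lay 0.03 Å too short. The potential approximates ωB97M-V/def2-TZVPD.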